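Which bonds have to be made and broken, and between which named atoms, in the reaction `NC[CH:6]=[O:3].C[CH:9]([CH3:4])[CH3:5]>>C[CH:9]=[CH2:5].NC[CH:6]([OH:3])[CH3:4]`? The steps classed with this one are steps that start from two molecules, taken from a public data set and computed anew; they share one pattern of bonds with it: a carbon-carbon bond forms, a hydrogen-oxygen bond forms, a carbon-carbon bond breaks, a carbon-hydrogen bond breaks, a carbon-carbon single bond becomes a double bond and a carbon-oxygen double bond becomes a single bond. In the steps of one class the same bonds change and the same ones share an atom; the members have at most 10 non-hydrogen atoms.

Two bonds have to form, C4-C6 and H5-O3, and two have to break, C9-C4 and C5-H5. The first molecule is aminoacetaldehyde: its carbonyl carbon C6 is double-bonded to O3 and carries one hydrogen and an aminomethyl group. The second molecule is isobutane: its central carbon C9 carries one hydrogen, an unlabelled methyl group and the two methyl carbons C4 and C5, and H5 is one of the three hydrogens on C5. The methyl group of C4 changes its carbon, from C9 to C6. Hydrogen H5 changes its heavy atom, from C5 to O3. C9-C5 rises to a double bond and C6-O3 drops to a single bond. At the saddle point the reacting atoms form a ring of six atoms: C4, C6, O3, H5, C5 and C9. The products are propene, with its new double bond C9-C5, and an amino alcohol, in which C6 now bears the methyl group of C4 and a hydroxyl group made of O3 and the former H5.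

In this class two molecules meet at the saddle point; its barriers here are measured from the separated molecules, at B3LYP-D3(BJ)/def2-SVP, gas phase, on that level's own geometries and harmonic frequencies. To the electronic barrier is added the change in zero-point energy, the energy that a molecule's vibrations keep even at absolute zero. -2.2 kcal/mol: that is the correction of this step, whose barrier is 90.1 kcal/mol in electronic energy and 87.9 kcal/mol with zero-point energy. Over 48 counted steps of the class: a median correction of -2.1 kcal/mol, -3.6 kcal/mol to -0.9 kcal/mol for four in five; this step's correction lies inside that range. With only the electronic barrier of a further step in hand: take off 2.1 kcal/mol, keep 1.5 kcal/mol as margin; at least four of five counted steps lay inside. Applied here the rule yields 88.0 kcal/mol, the calculation 87.9 kcal/mol; that leaves 0.1 kcal/mol, which is inside the margin. B3LYP-D3(BJ)/def2-SVP puts this step's electronic barrier too low: on the same geometries ωB97M-V/def2-TZVP gives 98.2 kcal/mol.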